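`C/[N:7]=[N+:9](\C)[N-:6]C(=O)C(F)(F)F.Cl[C:8]#[CH:2]>>C[N:7]1[N:9](C)[N:6](C(=O)C(F)(F)F)[CH:2]=[C:8]1Cl`

`C/[N:7]=[N+:9](\C)[N-:6]c1ccccc1.Cl[C:8]#[CH:2]>>C[N:7]1[N:9](C)[N:6](c2ccccc2)[CH:2]=[C:8]1Cl`

Read from left to right, both reactions drawn here are of one class: each is a 1,3-dipolar cycloaddition of an azimine to an alkyne.

The alkyne is the same in the trifluoroacetyl member and in the phenyl member: C8 carries chlorine, C2 carries hydrogen, and a triple bond joins the two carbons. The azimine keeps the same chain of three nitrogens in both, with N7, N9 and N6 in a row. N7 bears a methyl group and is doubly bonded to N9; N9 bears another methyl group and a positive formal charge; N6 bears a negative formal charge. In each member two bonds form, N7-C8 and N6-C2, and as drawn no bond breaks. N7-N9 drops to a single bond, and C8-C2 is a double bond in the product. The one group that is changed stands on N6: the trifluoroacetyl member has a trifluoroacetyl group attached there through its carbonyl carbon, and the phenyl member has a phenyl ring. This group is bonded directly to N6, an atom of the new bond N6-C2. Each product is a ring of five atoms, three nitrogens and two carbons, with methyl groups on N7 and N9, chlorine on C8, hydrogen on C2 and the changed group on N6.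

The zero of both barriers is the separated molecules; the barriers are given at B3LYP-D3(BJ)/def2-SVP, in the gas phase, all of them; one set of geometries, from B3LYP-D3(BJ)/def2-SVP, serves both kinds of energy, and the harmonic frequencies come from there too; no lower barrier is named where the two lie within 1.0 kcal/mol; 298.15 K and 1 atm, ideal gas, are the conditions of the free energies; the free energy, unlike the electronic energy, counts that two separate molecules give up free motion to reach one saddle point.

In electronic energy one finds a barrier of 6.3 kcal/mol for the trifluoroacetyl member and of 11.4 kcal/mol for the phenyl member: the trifluoroacetyl member has the lower barrier, by 5.1 kcal/mol.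

In free energy the barrier is 19.0 kcal/mol for the trifluoroacetyl member and 23.3 kcal/mol for the phenyl member; the trifluoroacetyl member's is the lower by 4.3 kcal/mol.

From electronic energy to free energy the trifluoroacetyl member's barrier moves by +12.7 kcal/mol and the phenyl member's by +11.9 kcal/mol; the gap between the two, counted as the phenyl member's barrier less the trifluoroacetyl member's, changes from +5.1 kcal/mol to +4.3 kcal/mol, by 0.8 kcal/mol.

For the 532 pairs counted in this class, which 359 reactions make up, a barrier's move has a median size of 13.1 kcal/mol, a gap's move one of 0.5 kcal/mol, and eight of ten gaps move by no more than 1.0 kcal/mol; among the 355 pairs with a called gap in electronic energy the order is the same in free energy for 315, the other way round for 1 and too close to call for 39; this pair is one of those counted.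

When a further pair of the class is taken up, carry the gap over from electronic energy to free energy unchanged and allow 1.0 kcal/mol, which covers eight cases of ten; a single barrier is another matter: its median move, 13.1 kcal/mol, is at least twice the gap's, 0.5 kcal/mol; these numbers leave aside how near the harmonic treatment comes to the truth.

Worked on this pair: a move of 0.8 kcal/mol, within the allowance of 1.0 kcal/mol; the trifluoroacetyl member has the lower barrier in electronic energy and in free energy alike: the order holds.

How often such an estimate holds was counted on some computed cases of the class; for further cases it may hold less often.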